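`COC[C@H]1[C@H](C(=O)OC)[C@@H:4]2[C:8](=O)[O:2][C@H:7]1[CH:5]=[CH:6]2`

Notes to self on this lactone. C4 carries the carbonyl carbon C8 and stands next to the ring carbon with the methyl ester. C7 carries the ring oxygen O2 and stands next to the ring carbon with the methoxymethyl group. C5 and C6 are the double bond that bridges C7 and C4.

The step as drawn: `COC[C@H]1[C@H](C(=O)OC)[C@@H:4]2[C:8](=O)[O:2][C@H:7]1[CH:5]=[CH:6]2>>O=[C:8]=[O:2].COC[C@H]1[C@H](C(=O)OC)[CH:4]=[CH:6][CH:5]=[CH:7]1`

As drawn, from left to right, this step is a retro-Diels-Alder loss of carbon dioxide from the bicyclic adduct of a 2-pyrone and an alkene.

Reading the two sides against each other: C4-C8 and C7-O2 break. C4-C6 and C5-C7 rise to double bonds, C6-C5 drops to a single bond, and O2-C8 rises to a double bond.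

The forecaster reasoned that the ester and methoxymethyl groups should have little electronic say since they would not be conjugated with the forming diene. The forecaster expected the barrier to be eased by the stability of the departing carbon dioxide and by developing carbon-oxygen double bond character. The forecaster judged that releasing carbon dioxide should outweigh the loss of two sigma bonds, and it expected a step clearly downhill in electronic energy.

How high is the saddle point? Energies are given in electronic energy at ωB97M-V/def2-TZVP//B3LYP-D3(BJ)/def2-SVP in the gas phase, unless something else is named, and a barrier is counted from the reactant at its lowest located minimum. For this saddle point the calculation arrives at a barrier in electronic energy above the reactant at its lowest located minimum at ωB97M-V/def2-TZVP//B3LYP-D3(BJ)/def2-SVP in the gas phase that comes to 39.6 kcal/mol. The blind forecast of 32.0 kcal/mol for the barrier in electronic energy above the reactant at its lowest located minimum at ωB97M-V/def2-TZVP//B3LYP-D3(BJ)/def2-SVP in the gas phase lies 7.6 kcal/mol under the calculated value.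

Now the kinds of energy, one at a time. Zero-point energy is the vibrational energy a molecule keeps in its lowest vibrational state. With that term included, the step shows a barrier in electronic energy with zero-point energy above the reactant at its lowest located minimum at ωB97M-V/def2-TZVP//B3LYP-D3(BJ)/def2-SVP in the gas phase that comes to 36.9 kcal/mol. Enthalpy comes next, with a barrier in enthalpy above the reactant at its lowest located minimum at ωB97M-V/def2-TZVP//B3LYP-D3(BJ)/def2-SVP in the gas phase that comes to 37.3 kcal/mol. Free energy brings a barrier in free energy (harmonic, 1 atm) above the reactant at its lowest located minimum at ωB97M-V/def2-TZVP//B3LYP-D3(BJ)/def2-SVP in the gas phase that comes to 36.1 kcal/mol. Treating the low modes after Grimme brings a barrier in free energy (low modes after Grimme, 1 atm) above the reactant at its lowest located minimum at ωB97M-V/def2-TZVP//B3LYP-D3(BJ)/def2-SVP in the gas phase that comes to 36.4 kcal/mol. The other standard state brings a barrier in free energy (harmonic, 1 M) above the reactant at its lowest located minimum at ωB97M-V/def2-TZVP//B3LYP-D3(BJ)/def2-SVP in the gas phase that comes to 36.1 kcal/mol and a barrier in free energy (low modes after Grimme, 1 M) above the reactant at its lowest located minimum at ωB97M-V/def2-TZVP//B3LYP-D3(BJ)/def2-SVP in the gas phase that comes to 36.4 kcal/mol.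

Each term can also be read as a shift at the level of the geometry. Going from electronic energy to electronic energy with zero-point energy at B3LYP-D3(BJ)/def2-SVP in the gas phase lowers the barrier, counted from the reactant at its lowest located minimum, by 2.7 kcal/mol, and going from electronic energy to enthalpy at B3LYP-D3(BJ)/def2-SVP in the gas phase lowers the barrier, counted from the reactant at its lowest located minimum, by 2.3 kcal/mol. Likewise, going from electronic energy to free energy (harmonic, 1 atm) at B3LYP-D3(BJ)/def2-SVP in the gas phase lowers the barrier, counted from the reactant at its lowest located minimum, by 3.5 kcal/mol, and going from electronic energy to free energy (low modes after Grimme, 1 atm) at B3LYP-D3(BJ)/def2-SVP in the gas phase lowers the barrier, counted from the reactant at its lowest located minimum, by 3.2 kcal/mol.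

Next, the same structures under other functionals. With the saddle point and the minima on both sides kept as optimised at B3LYP-D3(BJ)/def2-SVP, the barrier in electronic energy above the reactant at its lowest located minimum in the gas phase comes to 32.3 kcal/mol at B3LYP-D3(BJ)/def2-SVP, 41.9 kcal/mol at M06-2X/6-31G(d), 36.1 kcal/mol at PBE0-D3(BJ)/def2-TZVP, 37.6 kcal/mol at ωB97X-D/def2-TZVP and 39.6 kcal/mol at ωB97M-V/def2-TZVP. One at a time, going from B3LYP-D3(BJ)/def2-SVP to PBE0-D3(BJ)/def2-TZVP//B3LYP-D3(BJ)/def2-SVP, in electronic energy in the gas phase, raises the barrier, counted from the reactant at its lowest located minimum, by 3.8 kcal/mol. In the same way, going from B3LYP-D3(BJ)/def2-SVP to ωB97X-D/def2-TZVP//B3LYP-D3(BJ)/def2-SVP, in electronic energy in the gas phase, raises the barrier, counted from the reactant at its lowest located minimum, by 5.3 kcal/mol. And going from B3LYP-D3(BJ)/def2-SVP to M06-2X/6-31G(d)//B3LYP-D3(BJ)/def2-SVP, in electronic energy in the gas phase, raises the barrier, counted from the reactant at its lowest located minimum, by 9.6 kcal/mol.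

Last, where the step leads. The path closes with a reaction energy of -5.5 kcal/mol in electronic energy between the minima at the two ends of the path at ωB97M-V/def2-TZVP//B3LYP-D3(BJ)/def2-SVP in the gas phase. Its two ends also carry a reaction energy of -9.0 kcal/mol in electronic energy between the minima at the two ends of the path at B3LYP-D3(BJ)/def2-SVP in the gas phase. The two sides show a reaction energy of -1.8 kcal/mol in electronic energy between the separate, relaxed molecules of the two sides at ωB97M-V/def2-TZVP//B3LYP-D3(BJ)/def2-SVP in the gas phase. The blind forecast of -14.0 kcal/mol for the reaction energy in electronic energy between the separate, relaxed molecules of the two sides at ωB97M-V/def2-TZVP//B3LYP-D3(BJ)/def2-SVP in the gas phase lies 12.2 kcal/mol under the calculated value.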